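Two new bonds have to form between `CC[CH:6]=[N+:4]=[N-:9]` and `CC[C:2]#[C:7]C`: one from C6, one from N9. Each of them has to land on a carbon of the triple bond, C2 or C7. I read the groups. C2 carries an ethyl group. C7 carries a methyl group. C6 carries an ethyl group and a hydrogen, and it is joined to N4, which is joined to N9. So the chain has two ends and the triple bond has two ends. There are two ways to join them, and I write both down.

Path 1 as drawn: `CC[CH:6]=[N+:4]=[N-:9].CC[C:2]#[C:7]C>>CC[C@H:6]1[N:4]=[N:9][C:2](CC)=[C:7]1C`. It makes C6-C7 and N9-C2. Walking round its ring, I go C6, N4, N9, C2, C7 and back to C6.

Path 2 as drawn: `CC[CH:6]=[N+:4]=[N-:9].CC[C:2]#[C:7]C>>CC[C@@H:6]1[N:4]=[N:9][C:7](C)=[C:2]1CC`. It makes C6-C2 and N9-C7. Walking round this ring, I go C6, N4, N9, C7, C2 and back to C6.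

Each drawn product is a ring of five atoms. N4 stands in the middle of the chain and takes no new partner. C6 is the one ring carbon that holds a hydrogen. In the product of path 1 the ring carbon bonded to N9 holds the ethyl group. In the product of path 2 it holds the methyl group. That is the whole difference between the two drawings, apart from the opposite hands drawn at C6. The hand is arbitrary, as each path gives both mirror images of its product.

Other bonds change as well. C6-N4 is drawn double in the starting molecule and drops to a single bond in the ring. C2-C7 is drawn triple in the starting molecule and double in the ring. Nothing is drawn as broken outright.

Now I list what is open. How far apart are the reacting atoms at each saddle point? How high is each barrier? Can one path be named over the other? Where do the two saddle points differ?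

At each transition state the reacting atoms form a ring of five atoms. I fix one convention for what comes later: bond orders are Wiberg bond orders in the IAO basis and charges are IAO charges, at B3LYP-D3(BJ)/def2-SVP.

I follow path 1 to its saddle point. The optimised structure has lengths of 2.28 Å for C6-C7 and 2.32 Å for N9-C2 at the transition state of path 1. Then I do the same walk along path 2. Its optimised structure has lengths of 2.27 Å for C6-C2 and 2.34 Å for N9-C7 at the transition state of path 2. How far have the two paths come at these points? The transition state is early in both paths.

Now the heights. Unless something else is named, barriers are counted from the separated molecules and given in electronic energy, in the gas phase, at ωB97M-V/def2-TZVP//B3LYP-D3(BJ)/def2-SVP. I set the two paths side by side: the barrier in electronic energy above the separated molecules at ωB97M-V/def2-TZVP//B3LYP-D3(BJ)/def2-SVP in the gas phase on path 1, 17.3 kcal/mol, and that on path 2, 17.1 kcal/mol, are about the same. How wide is the gap between them? The barrier in electronic energy above the separated molecules at ωB97M-V/def2-TZVP//B3LYP-D3(BJ)/def2-SVP in the gas phase of path 2 and that of path 1 lie 0.2 kcal/mol apart, which counts as about the same. Can I name one path from these two heights? Path 2 and path 1 lie too close to name a winner.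

I go back to the saddle points and look at the atoms of the chain ends. The two paths are about the same in the charge on C6 and the charge on N9, all at the transition state. The carbons of the triple bond are what I look at next. On path 1, C7 is the carbon that meets C6. On path 2, that carbon is C2. I read -0.09 e on C7 at the transition state of path 1 and -0.08 e on C2. The rival saddle point has -0.10 e on C2 at the transition state of path 2 and -0.08 e on C7.

Now the two rings at the end of the paths. In the calculation, the reaction energy in electronic energy between the separate, relaxed molecules of the two sides at ωB97M-V/def2-TZVP//B3LYP-D3(BJ)/def2-SVP in the gas phase on path 1, -58.9 kcal/mol, and that on path 2, -58.8 kcal/mol, are about the same. The calculation also holds a second pair of barriers, and I set it beside the pair I already have. The barrier in electronic energy above the separated molecules at B3LYP-D3(BJ)/def2-SVP in the gas phase on path 1, 14.0 kcal/mol, and that on path 2, 13.7 kcal/mol, are about the same.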